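On seeing the structures, the forecaster pictured a shift of one carbon from one nitrogen to another across a three-atom unit. The drawn reactant `C=[C:3](N)[N+:2](=C)/C([O-])=[N:9]/O` has C3 bonded to N2. C3 also carries an amino group and a terminal methylene group. N2 bears the formal positive charge and a double bond to its own methylene group. The formal negative charge is drawn on the oxygen of the central carbon, and that carbon is doubly bonded to N9, which carries the hydroxyl group. In the drawn product `C=[C:3](N)[N:9](O)C(=O)[N:2]=C` the central carbon has a carbonyl oxygen, its double bond to N9 has become a single bond, and both formal charges are gone. The C3-N2 bond breaks and the N9-C3 bond forms in the same step. The reacting atoms make a ring of four atoms at the saddle point: C3, N2, the central carbon and N9.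

The forecaster reasoned that the amino group would enrich the migrating carbon in electrons, so that it could slide toward the accepting nitrogen. It reasoned that the negative charge of the oxygen would spread onto the accepting nitrogen and would let it take up the carbon. The forecaster argued that a step from a charge-separated reactant to a neutral product should run downhill, and that this should bring the barrier down. The forecaster thought that a small ring with two partial bonds to one trigonal carbon would cost energy all the same, so it expected a barrier of middling height. For the geometry, the forecaster expected the two partial bonds to lie almost symmetrically about the bridging carbon, and it expected the forming bond to be the somewhat longer one. The forecaster judged that the release of energy would shift the saddle point only mildly, so it guessed a central transition state.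

The geometry of the optimised structures comes next. The bond that breaks begins as C3-N2 measuring 1.46 Å at the reactant end of the path, and the saddle point has C3-N2 measuring 2.10 Å at the transition state. Concerning this stretched bond, the forecast of 1.95 Å for C3-N2 came out 0.15 Å too short, which counts as a hit. The other partial bond of the ring appears as N9-C3 measuring 2.14 Å, and the path ends with N9-C3 measuring 1.42 Å at the product end of the path. The blind forecast of 2.05 Å for N9-C3 at the transition state came out 0.09 Å too short, which counts as a hit.

The motion across the saddle point is characterised by a single imaginary frequency of 354i cm-1. Within that mode, of the stretching of the two forming and breaking bonds in the imaginary mode, C3-N2 makes up 65%.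

The height of the saddle point needs a convention: barriers are counted from the minimum at the reactant end of the path; unless something else is named they are given in electronic energy, in the gas phase, at M06-2X/def2-TZVP//B3LYP-D3(BJ)/def2-SVP. The migration of C3 across the ring of four atoms has a barrier in electronic energy above the minimum at the reactant end of the path at M06-2X/def2-TZVP//B3LYP-D3(BJ)/def2-SVP in the gas phase that comes to 44.2 kcal/mol. On the energy scale, the blind forecast of 22.0 kcal/mol for the barrier in electronic energy above the minimum at the reactant end of the path at M06-2X/def2-TZVP//B3LYP-D3(BJ)/def2-SVP in the gas phase came out 22.2 kcal/mol too low. The calculation also yields a reaction energy of -20.1 kcal/mol in electronic energy between the minima at the two ends of the path at M06-2X/def2-TZVP//B3LYP-D3(BJ)/def2-SVP in the gas phase.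

The remaining question is where along the change of bonding the saddle point lies. For the bonding analysis, charges are IAO charges and bond orders are Wiberg bond orders in the IAO basis, at B3LYP-D3(BJ)/def2-SVP. The saddle point shows C3-N2 with a bond order of 0.30 at the transition state and N9-C3 with a bond order of 0.27. Counted against the product values, C3-N2 has covered 69% of the way to its product bond order, whereas N9-C3 has covered 27% of the way to its product bond order. In the calculation, the two forming and breaking bonds have made 48% of their change in bond order on average. As to the position of the saddle point, the blind forecast that the transition state would be central holds: this is a central transition state.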